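Start with what sits on the reacting atoms. In `c1ccc([C:8]#[N+:1][CH2-:5])cc1` the carbon C8 carries a phenyl ring and is tied to the positively charged nitrogen N1, and on the other side of N1 stands the methylene carbon C5 with the formal negative charge. In `CC(=O)[C:3]#[CH:6]` the alkyne carbon C3 bears an acetyl group, while C6 is the terminal carbon with a hydrogen. The bonds C8-C3 and C5-C6 are new bonds, and they close the five-membered ring of `CC(=O)[C:3]1=[CH:6][CH2:5][N:1]=[C:8]1c1ccccc1`. The former triple bond C3-C6 drops to a double bond next to the acetyl group, and the triple bond C8-N1 also drops to a double bond.

How high a climb would one expect from these drawings? The forecaster reasoned that a dipole of this type should be very reactive, that its bent shape should already lie close to the shape needed at the saddle point, and that an alkyne conjugated to a ketone should be a willing partner for the carbon that bears the negative charge. It expected the climb to be low yet present, since bending the alkyne and giving up conjugation in the dipole should cost something. For the reaction energy the forecaster argued that two carbon-carbon single bonds would be bought with one pi bond of the alkyne and a high-lying ylide, so that a great deal of energy should be set free.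

One convention before any energy: barriers are counted from the separated molecules; unless something else is named they are given in electronic energy, in the gas phase, at ωB97M-V/def2-TZVP//B3LYP-D3(BJ)/def2-SVP. For this saddle point the calculation finds a barrier of 0.6 kcal/mol in electronic energy above the separated molecules at ωB97M-V/def2-TZVP//B3LYP-D3(BJ)/def2-SVP in the gas phase. On the barrier, the blind forecast of 6.0 kcal/mol for the barrier in electronic energy above the separated molecules at ωB97M-V/def2-TZVP//B3LYP-D3(BJ)/def2-SVP in the gas phase came out 5.4 kcal/mol too high. The ring closure comes with a -96.6 kcal/mol reaction energy in electronic energy between the separate, relaxed molecules of the two sides at ωB97M-V/def2-TZVP//B3LYP-D3(BJ)/def2-SVP in the gas phase. The blind forecast of -68.0 kcal/mol for the reaction energy in electronic energy between the separate, relaxed molecules of the two sides at ωB97M-V/def2-TZVP//B3LYP-D3(BJ)/def2-SVP in the gas phase came out 28.6 kcal/mol too high.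

That first barrier is only one way of quoting the same saddle point. Walking through the kinds of energy, going from electronic energy to electronic energy with zero-point energy at B3LYP-D3(BJ)/def2-SVP in the gas phase raises the barrier, counted from the separated molecules, by 1.1 kcal/mol. Next, going from electronic energy to enthalpy at B3LYP-D3(BJ)/def2-SVP in the gas phase moves the barrier, counted from the separated molecules, by 0.8 kcal/mol, which counts as about the same. The free energy of activation is the free energy of the transition state minus that of the chosen starting point, with thermal and entropy terms included, and it is the quantity that enters a rate. Here going from electronic energy to free energy (harmonic, 1 atm) at B3LYP-D3(BJ)/def2-SVP in the gas phase raises the barrier, counted from the separated molecules, by 13.6 kcal/mol. With the low modes treated after Grimme and the standard state changed, the result is a barrier of 13.2 kcal/mol in free energy (low modes after Grimme, 1 M) above the separated molecules at ωB97M-V/def2-TZVP//B3LYP-D3(BJ)/def2-SVP in the gas phase.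

The other choice is the starting point of the count. The two molecules form a complex on their way to the saddle point, and from there the climb comes out as a barrier of 5.4 kcal/mol in electronic energy above the complex of the two partners at ωB97M-V/def2-TZVP//B3LYP-D3(BJ)/def2-SVP in the gas phase.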